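Two bonds have to be made in `Clc1ccc([N:1]=[N+:7]=[N-:4])cc1.C1COC([C:8]#[N:6])O1>>Clc1ccc(-[n:1]2[n:7][n:4][n:6][c:8]2C2OCCO2)cc1`: N1-C8 and N4-N6. Nothing drawn here has to be broken outright. C8-N6 is a triple bond in the cyano group on the left and a ring bond on the right; N7-N4 belongs to the azide on the left and to the ring on the right. The chlorinated benzene ring stays on N1, and the ring with two oxygen atoms stays on C8. The product holds a new five-membered ring of four nitrogen atoms and one carbon atom. The step drawn here, read from left to right, is a 1,3-dipolar cycloaddition of an organic azide to a cyano group.

A sceptic now asks what "the barrier" of this step is. How high does the saddle point lie, and above what? Does the answer hold when the zero moves? Does it hold when the same structures go to another method? The terms of the count have to be fixed at the outset. Here the level is ωB97M-V/def2-TZVP//B3LYP-D3(BJ)/def2-SVP in the gas phase, energies are told in electronic energy and a barrier is measured from the separated molecules, save where something else is named. On those terms, the saddle point carries a barrier that comes to 22.5 kcal/mol above the separated molecules, in electronic energy at ωB97M-V/def2-TZVP//B3LYP-D3(BJ)/def2-SVP in the gas phase.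

That number depends on its zero, and the two partners offer a second one. This other start carries a barrier that comes to 27.0 kcal/mol above the complex of the two partners, in electronic energy at ωB97M-V/def2-TZVP//B3LYP-D3(BJ)/def2-SVP in the gas phase. How far apart do the two zeros lie at the level that produced the geometries? Counted from the complex of the two partners the barrier in electronic energy at B3LYP-D3(BJ)/def2-SVP in the gas phase is 6.4 kcal/mol higher than counted from the separated molecules. The depth of the complex is no sharp number here: in a double-zeta basis close partners borrow each other's basis functions, and that lowers both the complex and the transition state by a few kcal/mol against the separated molecules.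

The next thing to pin down is the method. What does the same saddle point cost when only the energy evaluation changes? Keeping the structures of the saddle point and of the minima on both sides as B3LYP-D3(BJ)/def2-SVP gave them, the barrier in electronic energy above the separated molecules in the gas phase is 16.8 kcal/mol at B3LYP-D3(BJ)/def2-SVP, 20.6 kcal/mol at M06-2X/6-31G(d), 16.2 kcal/mol at PBE0-D3(BJ)/def2-SVP, 20.2 kcal/mol at ωB97X-D/def2-SVP and 22.5 kcal/mol at ωB97M-V/def2-TZVP. Each comparison with the geometry's own level has to be made singly. To begin, going from B3LYP-D3(BJ)/def2-SVP to M06-2X/6-31G(d)//B3LYP-D3(BJ)/def2-SVP, in electronic energy in the gas phase, raises the barrier, counted from the separated molecules, by 3.8 kcal/mol. Next, going from B3LYP-D3(BJ)/def2-SVP to PBE0-D3(BJ)/def2-SVP//B3LYP-D3(BJ)/def2-SVP, in electronic energy in the gas phase, moves the barrier, counted from the separated molecules, by 0.6 kcal/mol: the two values count as about the same. For the remaining comparison, going from B3LYP-D3(BJ)/def2-SVP to ωB97X-D/def2-SVP//B3LYP-D3(BJ)/def2-SVP, in electronic energy in the gas phase, raises the barrier, counted from the separated molecules, by 3.4 kcal/mol.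

One question remains: where does the step lead? The path ends with a reaction energy of -29.1 kcal/mol between the minima at the two ends of the path, in electronic energy at ωB97M-V/def2-TZVP//B3LYP-D3(BJ)/def2-SVP in the gas phase. The same path carries a reaction energy of -26.0 kcal/mol between the minima at the two ends of the path, in electronic energy at B3LYP-D3(BJ)/def2-SVP in the gas phase.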